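Which groups sit on or next to the reacting atoms of `C[CH:2]=[O:1].C[CH2:8][NH:3]N>>C/[CH:8]=[N:3]\N.C[CH2:2][OH:1]`?

A class here gathers steps in which the same bonds change; in this step a carbon-hydrogen bond forms, a hydrogen-oxygen bond forms, a carbon-hydrogen bond breaks, a hydrogen-nitrogen bond breaks, a carbon-nitrogen single bond becomes a double bond and a carbon-oxygen double bond becomes a single bond; its fellow members are steps that start from two molecules, from a public data set, recomputed here. For the class it counts which bonds change and which of them share an atom, nothing else in the molecules; no member has more than 9 non-hydrogen atoms.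

What does each molecule carry? `C[CH:2]=[O:1]` is ethanal: its carbonyl carbon C2 bears a methyl group and one hydrogen, and a double bond joins it to O1, which has no other neighbour. `C[CH2:8][NH:3]N` is ethylhydrazine: C8 is a methylene carbon between a methyl group and N3, and H8 is one of its two hydrogens. N3 bears H3 and, as its third neighbour, an amino group.

Which bonds to hydrogen change? Two hydrogens change partners. H8 is the one on carbon: H8-C8 breaks and C2-H8 forms. H3 is the one on nitrogen: H3-N3 breaks and O1-H3 forms. At the saddle point the reacting atoms form a ring of six atoms, running C2, O1, H3, N3, C8, H8.

What is new in the products? C8-N3 rises to a double bond in `C/[CH:8]=[N:3]\N`, where C8 bears the methyl group and one hydrogen and N3 bears the amino group. C2-O1 drops to a single bond in `C[CH2:2][OH:1]`, which is ethanol, with two hydrogens on C2 and the former H3 on O1.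

Electronic energies in the gas phase, barriers from the separated molecules; both levels on geometries from B3LYP-D3(BJ)/def2-SVP.

This step's barrier reads 23.5 kcal/mol at B3LYP-D3(BJ)/def2-SVP and 33.3 kcal/mol at ωB97M-V/def2-TZVP, a move by +9.8 kcal/mol. Eight of ten of the 47 steps of its class computed alike show a move between +8.6 kcal/mol and +10.5 kcal/mol, with a median of +9.7 kcal/mol: this step lies inside that span. The barrier at ωB97M-V/def2-TZVP of a next step computed alike is estimated by its barrier at B3LYP-D3(BJ)/def2-SVP with the class's median added, give or take 1.1 kcal/mol: it held in eight of ten or more of these steps. This step's own barriers, 23.5 kcal/mol at B3LYP-D3(BJ)/def2-SVP and 33.3 kcal/mol at ωB97M-V/def2-TZVP, differ by 9.8 kcal/mol; adding the median gives 33.2 kcal/mol and leaves 0.1 kcal/mol: within the allowance. The 47 steps counted include this step.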